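Class, begin with what the forecaster had in front of it. It could see the structures, the bonds that change, the level and the medium, and it could see no number of the calculation. So look at what it had to work from: `CC(C)/[CH:6]=[S+:1]/[O-:7].c1coc([C:2]#[CH:5])c1>>CC(C)[C@@H:6]1[S:1][O:7][CH:5]=[C:2]1c1ccco1`.

The step drawn here, read from left to right, is a 1,3-dipolar cycloaddition of a sulfine (a thiocarbonyl oxide) to an alkyne.

Partner A is `CC(C)/[CH:6]=[S+:1]/[O-:7]`, which bears S1, C6 and O7, and partner B is `[CH:5]#[C:2]c1ccco1`, which bears C2 and C5.

What can you read off the drawing? In partner A, C6 bears the isopropyl group and a double bond to S1, and S1 carries the formal positive charge. O7 sits on S1 and carries the formal negative charge. In partner B, C2 bears the furan ring and C5 is the terminal carbon of the triple bond. Two bonds form, C6-C2 and O7-C5. C6-S1 drops to a single bond, and C2-C5 drops to a double bond. The new ring of the product has five members.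

What would somebody make of this with no computer at hand? The forecaster reasoned that the isopropyl group on C6 and the furan ring on C2 would make the carbon-carbon contact the one to trail. It expected the oxygen-carbon contact to the unsubstituted C5 to run ahead, and it guessed a distance for each contact on that footing. The forecaster judged sulfines to be tame dipoles and alkynes to be stiff partners. It inferred a figure for the barrier above the complex from those two judgments. The forecaster pictured both new bonds as partly formed and the alkyne as partly bent, and it expected a central transition state.

Now open the calculation. How far apart do the two carbons stand at the saddle point? The optimised structure has C6-C2 at 2.41 Å at the transition state; the forecast of 2.35 Å for C6-C2 came out 0.06 Å too short, which counts as a hit.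

And the contact to oxygen? Here the same structure has O7-C5 at 1.98 Å. The forecast of 2.05 Å for O7-C5 came out 0.07 Å too long, which counts as a hit.

For comparison, the ring of the product has C6-C2 at 1.52 Å at the product end of the path and O7-C5 at 1.35 Å.

What happens between the two ends? Along the path the bonds change in one stage. By bond order is meant the Wiberg bond order in the IAO basis, by charge the IAO charge, at B3LYP-D3(BJ)/def2-SVP. The new contacts at the saddle point show C6-C2 with a bond order of 0.28 at the transition state and O7-C5 with a bond order of 0.38. The bonds already present in the partners show C6-S1 with a bond order of 1.40, C2-C5 with a bond order of 2.38 and S1-O7 with a bond order of 1.12.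

How far along is that? C6-C2 stands at 28% of its change in bond order, and O7-C5 stands at 33% of its change in bond order. On average the two forming bonds stand at 30% of their change in bond order, and the calculation adds a synchronicity of 0.91 at the transition state. The blind forecast that the transition state would be central does not hold: the saddle point is early.

Where does the charge go? Take C6: the path opens with -0.36 e on C6 at the reactant end of the path and reaches -0.26 e on C6 at the transition state. Take O7 next: the path opens with -0.80 e on O7 at the reactant end of the path and reaches -0.67 e on O7 at the transition state. Between the molecules, partner A has given up 0.04 e of charge at the transition state, and partner B has taken up 0.04 e of charge at the transition state.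

Now for the energies. The level is ωB97M-V/def2-TZVP//B3LYP-D3(BJ)/def2-SVP in the gas phase and the energies are given in electronic energy, unless something else is named; a barrier is counted from the complex of the two partners. Start with the whole step, which comes with a reaction energy in electronic energy between the minima at the two ends of the path at ωB97M-V/def2-TZVP//B3LYP-D3(BJ)/def2-SVP in the gas phase that comes to -49.8 kcal/mol.

What does it cost to reshape the partners? Compare them directly: the electronic distortion energy of partner B at B3LYP-D3(BJ)/def2-SVP in the gas phase, 12.4 kcal/mol, is larger than that of partner A, 11.0 kcal/mol. The 11.0 kcal/mol of electronic energy to distort partner A, the 12.4 kcal/mol of electronic energy to distort partner B and the electronic interaction energy of -13.3 kcal/mol between them add up to the barrier of 10.1 kcal/mol in electronic energy above the separated molecules at B3LYP-D3(BJ)/def2-SVP in the gas phase.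

So how high is the climb from the complex? The calculation gives a barrier in electronic energy above the complex of the two partners at ωB97M-V/def2-TZVP//B3LYP-D3(BJ)/def2-SVP in the gas phase that comes to 26.1 kcal/mol; the blind forecast of 20.0 kcal/mol for the barrier in electronic energy above the complex of the two partners at ωB97M-V/def2-TZVP//B3LYP-D3(BJ)/def2-SVP in the gas phase came out 6.1 kcal/mol too low.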